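A: In the ring of `COC(=O)[C:4]1=[C:8](C2CCC2)[CH2:7][C:9](=O)[O:1][CH2:2]1`, C4 carries the ester group and C8 carries the cyclobutyl group, and these two atoms share the ring double bond. C7 is a methylene joining C8 to the carbonyl carbon C9. C2 is a methylene joining C4 to the ring oxygen O1.

B: And what does the step do to that six-membered ring?

A: As drawn, it runs `COC(=O)[C:4]1=[C:8](C2CCC2)[CH2:7][C:9](=O)[O:1][CH2:2]1>>COC(=O)[C:4]([C:8](C1CCC1)=[CH2:7])=[CH2:2].O=[C:9]=[O:1]`. The step drawn here, read from left to right, is a retro-hetero-Diels-Alder loss of carbon dioxide from a 3,6-dihydro-2-pyranone to a diene.

B: Which bonds change?

A: C7-C9 and C2-O1 break. C7-C8, C4-C2 and C9-O1 rise to double bonds, and C8-C4 drops to a single bond.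

B: What would one expect from the structures alone?

A: The forecaster reasoned that two bonds would have to lengthen in one fairly synchronous transition state. It expected the gain from carbon dioxide and the conjugated diene to arrive late on the path. The forecaster thought the ester group would stay conjugated and neither drive nor hinder the step much. It expected only a modest electronic influence from the cyclobutyl group. A sluggish step was therefore expected. The forecaster reasoned that the two new bonds of the reverse addition would be paid for with lost pi bonds. It expected the loss of carbon dioxide to be uphill in electronic energy.

B: How high is the climb?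

A: What follows is electronic energy at ωB97M-V/def2-TZVP on geometries from B3LYP-D3(BJ)/def2-SVP in the gas phase wherever nothing else is named, with each barrier counted from the reactant at its lowest located minimum. The calculation arrives at a barrier in electronic energy above the reactant at its lowest located minimum at ωB97M-V/def2-TZVP//B3LYP-D3(BJ)/def2-SVP in the gas phase that comes to 44.1 kcal/mol. The blind forecast of 46.0 kcal/mol for the barrier in electronic energy above the reactant at its lowest located minimum at ωB97M-V/def2-TZVP//B3LYP-D3(BJ)/def2-SVP in the gas phase lies 1.9 kcal/mol over the calculated value and counts as a hit.

B: Now add zero-point energy.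

A: That brings a barrier in electronic energy with zero-point energy above the reactant at its lowest located minimum at ωB97M-V/def2-TZVP//B3LYP-D3(BJ)/def2-SVP in the gas phase that comes to 41.4 kcal/mol. Enthalpy brings a barrier in enthalpy above the reactant at its lowest located minimum at ωB97M-V/def2-TZVP//B3LYP-D3(BJ)/def2-SVP in the gas phase that comes to 41.5 kcal/mol.

B: And what is the free energy of activation?

A: It is the height of the saddle point that fixes the rate of the step, with heat and disorder both counted. The harmonic treatment gives a barrier in free energy (harmonic, 1 atm) above the reactant at its lowest located minimum at ωB97M-V/def2-TZVP//B3LYP-D3(BJ)/def2-SVP in the gas phase that comes to 41.2 kcal/mol.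

B: What about the low modes and the standard state?

A: The treatment after Grimme gives a barrier in free energy (low modes after Grimme, 1 atm) above the reactant at its lowest located minimum at ωB97M-V/def2-TZVP//B3LYP-D3(BJ)/def2-SVP in the gas phase that comes to 41.2 kcal/mol. Changing the standard state as well gives a barrier in free energy (low modes after Grimme, 1 M) above the reactant at its lowest located minimum at ωB97M-V/def2-TZVP//B3LYP-D3(BJ)/def2-SVP in the gas phase that comes to 41.2 kcal/mol. Going from electronic energy to free energy (low modes after Grimme, 1 M) at B3LYP-D3(BJ)/def2-SVP in the gas phase lowers the barrier, counted from the reactant at its lowest located minimum, by 2.9 kcal/mol.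

B: Where does the step lead?

A: The path ends on a -1.4 kcal/mol reaction energy in electronic energy between the minima at the two ends of the path at ωB97M-V/def2-TZVP//B3LYP-D3(BJ)/def2-SVP in the gas phase. The geometry level has a -0.6 kcal/mol reaction energy in electronic energy between the minima at the two ends of the path at B3LYP-D3(BJ)/def2-SVP in the gas phase. The separate molecules reach a 4.7 kcal/mol reaction energy in electronic energy between the separate, relaxed molecules of the two sides at ωB97M-V/def2-TZVP//B3LYP-D3(BJ)/def2-SVP in the gas phase. The blind forecast of 8.0 kcal/mol for the reaction energy in electronic energy between the separate, relaxed molecules of the two sides at ωB97M-V/def2-TZVP//B3LYP-D3(BJ)/def2-SVP in the gas phase lies 3.3 kcal/mol over the calculated value.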